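`[Rh+2:6]<-1<-2<-3<-4([O:1]C(C(C)(C)C)=[O:2])(<-[c-]5(C)[c]1(C)[c]2(C)[c]3(C)[c]54C)<-[n:5]1c(cc2ccccc2c1)-c1[cH:3]c(c2c(cccc2)o1)=O`

Next to the metal Rh6 sit the ring nitrogen N5 of an isoquinoline and, one bond along from the carbon beside N5, the chromone that this isoquinoline carries: `[Rh+2:6]<-1<-2<-3<-4([O:1]C(C(C)(C)C)=[O:2])(<-[c-]5(C)[c]1(C)[c]2(C)[c]3(C)[c]54C)<-[n:5]1c(cc2ccccc2c1)-c1[cH:3]c(c2c(cccc2)o1)=O>>[Rh+2:6]<-1<-2<-3<-45(<-[c]6(C)[c]4([c]3(C)[c-]2([c]61C)C)C)(<-[n:5]1cc2ccccc2cc1-c1oc2ccccc2c(=O)[c:3]51)<-[O:1]=C([OH:2])C(C)(C)C`. Both geometries and energies come from a neural network potential, OrbMol v2. The ligands of Rh6 at the start include pentamethylcyclopentadienyl and pivalate. An arrow in the drawing shows a ligand atom that lends electrons to the metal, and arrows from neighbouring carbons stand for one side-on hold. The carboxylate carbon carries a tert-butyl group and two oxygens, O1 on the metal and the carbonyl oxygen O2 outside it. The step is a carbon-hydrogen cleavage at rhodium in which a bound carboxylate takes the hydrogen. The hydrogen H3 sits on C3 of the chromone, between the ring carbon that bears the isoquinoline and the ketone carbon. As drawn, Rh6-C3 and H3-O2 form, and C3-H3 breaks. The end drawing holds a ring of five atoms running through Rh6, N5 and C3, and the group from the start now sits on Rh6 as an acid, held through O1, with the former H3 on O2.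

How far does C3 stand from Rh6 at the start? At the start C3 is within reach of Rh6, a contact that is not drawn. Rh6-C3 is 2.49 Å in the first minimum, 2.21 Å in the transition structure and 2.04 Å in the second minimum. C3-H3 goes from 1.10 Å in the first minimum to 1.29 Å in the transition structure, and H3-O2 is 1.36 Å at the saddle point and 0.98 Å in the second minimum. Along what line does H3 travel between C3 and O2? At the transition state the angle C3-H3-O2 comes to 170°. What angle do O1 and C3 make at the metal? At the saddle point the angle O1-Rh6-C3 comes to 98°. How does the ring with N5 hold through the step? Rh6-N5 keeps the value 2.12 Å from start to end, and the angle N5-Rh6-C3 runs from 77° at the saddle point to 78° in the second minimum. What becomes of the Rh6-O1 bond? In the first minimum Rh6-O1 is 2.05 Å, at the transition state 2.09 Å, in the second minimum 2.17 Å.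

What charge does the computed system carry? The whole is a cation with one charge, computed without a counterion. This is one step of the cycle, from a complex treated as already formed. Which form serves as the zero of the profile? The barrier starts from the form with one free carboxylate arm, not from the chelate. OrbMol v2 aims to copy ωB97M-V/def2-TZVPD; a small network taught at that level on similar steps corrected its electronic energies. Electronic energies contain no zero-point energy, while a hydrogen moves in this step. The scale is gas-phase electronic energy, from the starting minimum. The path crosses a saddle point 4.1 kcal/mol above the start. The barrier comes from one initial conformer. The step ends 12.1 kcal/mol below its start, which leaves a barrier that comes to 16.2 kcal/mol for the way back.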